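`c1cc(C[CH:6]=[O+:4][BH3-:3])co1`

H3-C6 and B3-H3 are the two bonds to look at in `c1cc(C[CH:6]=[O+:4][BH3-:3])co1>>c1cc(C[CH2:6][O:4][BH2:3])co1`. The starting material is one molecule. A furan ring, five atoms with one ring oxygen, carries a side chain on a ring carbon that has one carbon between it and the ring oxygen. The side chain starts with a methylene group, and that group is joined to C6, an aldehyde carbon with one hydrogen of its own and a double bond to O4. O4 has a formal positive charge and is joined to B3, which has a formal negative charge and three hydrogens, H3 among them. In the step, H3-C6 forms and B3-H3 breaks: the aldehyde carbon takes a hydrogen from the boron sitting on its own oxygen, and C6-O4 drops to a single bond. In the product, C6 bears two hydrogens, B3 bears two hydrogens, and O4 and B3 have lost their formal charges.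

44 reactions that we have computed ourselves make up a card (the numbers of one class's reactions, counted together) of this reaction's class: each is, as drawn, a hydride shift from boron to carbon in the Lewis adduct of a borane and a carbonyl compound; all of them start from the adduct of an aldehyde whose formyl group stands on a CH2 group, and borane or dimethylborane, and have their barrier counted from that adduct, not from the free reactants. The level is ωB97M-V/def2-TZVP//B3LYP-D3(BJ)/def2-SVP in the gas phase, the energies are electronic, and a barrier counts from the minimum at the reactant end of the path. The barriers on the card centre on a median of 12.6 kcal/mol and, for eight of ten, stay between 9.7 kcal/mol and 14.0 kcal/mol. For a member left out, the estimate by the others' median lies 1.6 kcal/mol from its calculated barrier on the mean; it comes within two kcal/mol for 73% of the members. This reaction's own estimate, made without it, is 12.5 kcal/mol. For this reaction the calculation gives a barrier of 13.5 kcal/mol. Held against the range that eight in ten of the card's barriers fill, this barrier lies inside it. The estimate missed by 1.0 kcal/mol, too low; that is smaller than the card's mean error of 1.6 kcal/mol. At the saddle point, for H3-C6 the card's middle eight tenths run from 1.92 Å to 2.12 Å, the card's estimate is 2.03 Å, the calculated length 2.11 Å; for B3-H3 the card's middle eight tenths run from 1.24 Å to 1.26 Å, the card's estimate is 1.25 Å, the calculated length 1.24 Å.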